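`Fc1cccc(/[CH:8]=[S+:2]/[O-:6])c1.CS[CH:9]=[CH2:5]`

As drawn, both reactions pair methyl vinyl sulfide, `[CH2:5]=[CH:9]SC`, with a carbon-sulfur-oxygen unit whose carbon C8 carries a fluorinated aryl ring: `[O-:6]/[S+:2]=[CH:8]/c1cccc(F)c1` in the 3-fluorophenyl member and `[O-:6]/[S+:2]=[CH:8]/c1ccccc1F` in the 2-fluorophenyl member. On the alkene, C9 bears the methylthio group and C5 is the methylene end. C8-C9 and O6-C5 form in the same step, and a five-membered ring closes through S2, O6, C5, C9 and C8.

The one change is the place of the fluorine. The aryl ring stands on C8, an atom that receives a new bond. In the 2-fluorophenyl member the fluorine sits on the ring carbon next to the one bonded to C8, while in the 3-fluorophenyl member one ring carbon lies between those two positions.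

From the structures, a fluorine at either position should draw density from C8 and should make the unit a slightly better acceptor toward the alkene. The forecaster reasoned that the 2-fluorophenyl group would pull harder on C8 because its fluorine stands closer. It expected that same fluorine to bring a small penalty beside the reacting carbon. These effects should partly cancel. The forecaster concluded that the extra pull would slightly outweigh the penalty, and that the 2-fluorophenyl member would have a marginally lower barrier. The forecaster judged that the two barriers would be essentially the same.

Energies are given in electronic energy at ωB97M-V/def2-TZVP//B3LYP-D3(BJ)/def2-SVP in the gas phase, unless something else is named, and a barrier is counted from the separated molecules. Now the ordering of the members. The blind forecast that the two barriers would come out about the same does not hold: the barrier in electronic energy above the separated molecules at ωB97M-V/def2-TZVP//B3LYP-D3(BJ)/def2-SVP in the gas phase for the 2-fluorophenyl member, 22.9 kcal/mol, is higher than that for the 3-fluorophenyl member, 21.5 kcal/mol. In the calculation, the barrier in electronic energy above the separated molecules at ωB97M-V/def2-TZVP//B3LYP-D3(BJ)/def2-SVP in the gas phase of the 2-fluorophenyl member lies 1.4 kcal/mol above that of the 3-fluorophenyl member. The blind forecast of 0.4 kcal/mol for the gap between the two barriers in electronic energy above the separated molecules at ωB97M-V/def2-TZVP//B3LYP-D3(BJ)/def2-SVP in the gas phase came out 1.0 kcal/mol too small.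

Next come the transition states. In each member the reacting atoms form a ring of five atoms, and the approach is exo. C8-C9 is the new bond at the carbon that carries the aryl ring, and O6-C5 is the new bond at the other end of the unit. Bond orders are Wiberg bond orders in the IAO basis, at B3LYP-D3(BJ)/def2-SVP. For these two bonds, the two members are about the same in the C8-C9 distance, the O6-C5 distance, the share of its change in bond order that C8-C9 has made and the share of its change in bond order that O6-C5 has made, all at the transition state. The transition state is early in both members.

The step ends in `CS[C@H]1COS[C@@H]1c1cccc(F)c1` for the 3-fluorophenyl member and in `CS[C@@H]1COS[C@H]1c1ccccc1F` for the 2-fluorophenyl member. For these products, the reaction energy in electronic energy between the separate, relaxed molecules of the two sides at ωB97M-V/def2-TZVP//B3LYP-D3(BJ)/def2-SVP in the gas phase for the 3-fluorophenyl member, -33.0 kcal/mol, and that for the 2-fluorophenyl member, -32.7 kcal/mol, are about the same.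

The comparison can be repeated with the functional used for the geometries: the barrier in electronic energy above the separated molecules at B3LYP-D3(BJ)/def2-SVP in the gas phase for the 3-fluorophenyl member, 9.4 kcal/mol, is lower than that for the 2-fluorophenyl member, 10.9 kcal/mol.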